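Let us put the step on the board: `[NH2+:4](CCC)[C@@](c1c(N)c(=O)[nH]c([nH]1)=O)([O-:10])OCC(F)(F)F.[nH:9]1cccc[c:6]1=[O:1]>>c1([nH]c(=O)c(N)c([C@@](OCC(F)(F)F)([OH:10])[NH:4]CCC)[nH]1)=O.[c:6]1([n:9]cccc1)[OH:1]`. The forecaster's first thought on seeing these structures was that separated charges on nearby centres should be very costly in the gas phase.

We can read those charges off the drawing. N4 carries a formal positive charge and O10 a formal negative one, and both are bonded to the same carbon. The pyridone holds H9 on N9, and O1 is the carbonyl oxygen on C6. Between left and right, O10-H9 and H4-O1 form, N4-H4 and N9-H9 break, and O1-C6 turns into a single bond.

The forecaster reasoned that the adduct on the left should be a high-energy species held only shallowly. It expected the step to be strongly downhill, because removing the charges should outweigh the supposed cost of forming the hydroxypyridine, which it mistook for the less favoured tautomer; on its own in the gas phase, that tautomer is slightly the more stable. The forecaster pictured a concerted but asynchronous transfer with H9 going to O10 first. That should build pyridonate character on the ring and raise the basicity of O1, which should pull H4 off N4. The forecaster argued that the barrier should come mainly from geometric reorganisation and from stretching N4-H4. It also expected an early transition state on a strongly exothermic step. H4 should then be in flight but somewhat nearer to N4.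

Now we name what stands on the board.

In kind, the step is a proton relay by way of 2-pyridone that turns a zwitterionic tetrahedral adduct into the neutral form.

Let us turn to the calculation.

A neural network potential named OrbMol v2 yielded coordinates and energies.

For all that comes, counting starts at the minimum at the start of the path, with gas-phase electronic energy; at the reactant end the molecules form a single complex.

Across the whole step we have a reaction energy that comes to -2.0 kcal/mol between the two end minima, the products lying together as one complex. At this level and between these minima, the step is less downhill than the forecaster expected. For the height of the saddle point we get a barrier that comes to 5.2 kcal/mol. The blind guess of 3.0 kcal/mol for the barrier proved 2.2 kcal/mol too low. The barrier is counted from one arrangement and conformer of the partners, and a lower one is not ruled out.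

We take the two hydrogens one at a time, and H9 comes up for us now. In the reactant we read N9-H9 measuring 1.05 Å at the path's reactant end, and the saddle point gives N9-H9 measuring 1.35 Å at the transition state. Beside it we write O10-H9 measuring 1.15 Å at the saddle point, and the product gives O10-H9 measuring 1.00 Å at the product end of the path.

Lengths alone leave us wanting a second measure. Wiberg bond orders come from GFN2-xTB. Around H9 the saddle point has N9-H9 with a bond order of 0.37 in the transition state and O10-H9 with a bond order of 0.50. In the pyridone ring we note O1-C6 with a bond order of 1.35. Around H4 we write N4-H4 with a bond order of 0.64 and H4-O1 with a bond order of 0.24.

That brings us to the lengths around H4. The reactant shows N4-H4 measuring 1.05 Å at the path's start, and the saddle point has N4-H4 at 1.13 Å at the transition state. The forecast of 1.20 Å for N4-H4 ended up 0.07 Å too long. On the oxygen side of H4, the product shows an H4-O1 separation of 1.00 Å in the path's last minimum, and at the saddle point we have H4-O1 measuring 1.42 Å in the transition structure. The forecast of 1.32 Å for H4-O1 came out 0.10 Å too short. The potential imitates ωB97M-V with def2-TZVPD. The energy of the saddle point was lowered by three tenths of a kcal/mol, a shift fitted to DFT on steps of this kind. The electronic energies include no zero-point energy, while a hydrogen moves in this step.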